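`c1ccccc1-c1cc2cc(Cl)cc(Cn3[c:3]([cH:1][c:2](C(=O)NN4CCOCC4)n3)C)c2o1.F[C:8](F)F`

The question is how high the barrier is and how long C1-C8 is at the transition state in the step `c1ccccc1-c1cc2cc(Cl)cc(Cn3[c:3]([cH:1][c:2](C(=O)NN4CCOCC4)n3)C)c2o1.F[C:8](F)F>>C1COCCN1NC(=O)[C:2]1=NN(Cc2cc(Cl)cc3cc(oc32)-c2ccccc2)[C:3](C)[C@H:1]1[C:8](F)(F)F`.

The forecaster pictured an electrophilic radical meeting an aromatic ring. The forecaster judged C1 the most electron-rich ring carbon of the pyrazole, and it reasoned that this would suit a strongly electrophilic radical. The forecaster reasoned that C1 would turn tetrahedral and that the unpaired electron would move onto C3. It argued that the methyl group on C3 and the lone pair of the neighbouring ring nitrogen should stabilise that radical centre. The carboxamide on C2 was thought to lower the nucleophilicity at C1 slightly. A strong new carbon-carbon bond should outweigh the cost to the five-membered ring, so the step should be clearly exothermic. The forecaster therefore expected an early transition state with a long forming bond. The forecaster reasoned that the entropy lost on bringing two species together should dominate the free energy barrier. The electronic barrier and the zero-point term would be the smaller contributions.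

The change drawn is an attack of a small carbon radical at a carbon of a five-membered aromatic ring.

Barriers start from the isolated molecules, in gas-phase free energy (298 K and 1 atm, low modes after Grimme).

The structures and energies stem from a neural network potential, OrbMol v2.

The energy of the whole step is the first item. The calculation assigns the step a -3.4 kcal/mol reaction energy between the separate, relaxed molecules of both sides.

Then the height of the step. The computed step has a barrier of 14.8 kcal/mol, and the blind guess of 12.0 kcal/mol for the barrier was 2.8 kcal/mol too low. The barrier is that of a single initial conformer.

The geometry remains. In the drawn substrate C1 carries the one ring hydrogen and stands between C3, with its methyl group, and C2, with its carboxamide group. In the product C1 is bonded to C8 and to that hydrogen, and C2 is doubly bonded to a ring nitrogen. C3-C1 and C1-C2 each drop to a single bond.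

The ring bond C3-C1 shows a C3-C1 separation of 1.38 Å at the reactant end of the path, a C3-C1 distance of 1.41 Å at the transition state and a C3-C1 distance of 1.49 Å at the product end of the path. Its neighbour C1-C2 shows C1-C2 measuring 1.40 Å at the start of the path, a C1-C2 distance of 1.44 Å in the transition structure and a C1-C2 distance of 1.51 Å at the end of the path.

Now the new bond. The optimised product has C1-C8 measuring 1.54 Å at the path's end. The saddle point has a C1-C8 distance of 2.08 Å at the saddle point, and the guess of 2.32 Å for C1-C8 turned out 0.24 Å too long. The potential approximates ωB97M-V in def2-TZVPD. The energy of the separated reactants was raised by four tenths of a kcal/mol, to match DFT on like steps.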